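The structures in `CC/[CH:8]=[N+:2](/C)[O-:4].C[C:5](CC#N)=[CH2:7]>>CC[C@@H:8]1[N:2](C)[O:4][CH2:7][C@@:5]1(C)CC#N` put an ethyl group on C8, a methyl group on N2 and a formal negative charge on O4. On the other partner, C5 bears a methyl group and a cyanomethyl group, while C7 is a bare methylene end. The cyano group is separated from C5 by a methylene group.

The step drawn here, read from left to right, is a 1,3-dipolar cycloaddition of a nitrone to an alkene.

Two bonds must form, C8-C5 and O4-C7, and the product is a five-membered ring of C8, N2, O4, C7 and C5, with C5 as a quaternary centre.

The forecaster reasoned that the cyano group would exert only a mild inductive pull across that methylene group. The forecaster judged that the ethyl and methyl groups of the nitrone would be electronically unremarkable. It expected a barrier raised somewhat by the cost of forming a bond to the disubstituted carbon C5 and building the quaternary centre. The forecaster reasoned that exchanging two pi bonds for two sigma bonds would run clearly downhill, and that the weak nitrogen-oxygen bond of the product would temper the gain.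

The calculation follows the exo transition state, in which the reacting atoms form a ring of five atoms. The height of the climb now needs a convention: what follows is electronic energy at ωB97M-V/def2-TZVP on geometries from B3LYP-D3(BJ)/def2-SVP in the gas phase, with each barrier counted from the separated molecules, wherever nothing else is named. The calculation finds a barrier of 18.0 kcal/mol at ωB97M-V/def2-TZVP//B3LYP-D3(BJ)/def2-SVP in the gas phase, in electronic energy, above the separated molecules for this saddle point. The blind forecast of 14.0 kcal/mol for the barrier in electronic energy above the separated molecules at ωB97M-V/def2-TZVP//B3LYP-D3(BJ)/def2-SVP in the gas phase lies 4.0 kcal/mol under the calculated value.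

Next in the sequence of energies stands a barrier of 19.6 kcal/mol at ωB97M-V/def2-TZVP//B3LYP-D3(BJ)/def2-SVP in the gas phase, in electronic energy with zero-point energy, above the separated molecules. The enthalpy yields a barrier of 18.8 kcal/mol at ωB97M-V/def2-TZVP//B3LYP-D3(BJ)/def2-SVP in the gas phase, in enthalpy, above the separated molecules. In free energy the climb comes out as a barrier of 33.1 kcal/mol at ωB97M-V/def2-TZVP//B3LYP-D3(BJ)/def2-SVP in the gas phase, in free energy (harmonic, 1 atm), above the separated molecules. The treatment of the low modes gives a barrier of 33.7 kcal/mol at ωB97M-V/def2-TZVP//B3LYP-D3(BJ)/def2-SVP in the gas phase, in free energy (low modes after Grimme, 1 atm), above the separated molecules.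

The standard state of a dissolved species is the fixed reference concentration to which its free energy refers. Referred to that concentration, the calculation arrives at a barrier of 31.2 kcal/mol at ωB97M-V/def2-TZVP//B3LYP-D3(BJ)/def2-SVP in the gas phase, in free energy (harmonic, 1 M), above the separated molecules. The low-mode treatment on the same footing stands at a barrier of 31.8 kcal/mol at ωB97M-V/def2-TZVP//B3LYP-D3(BJ)/def2-SVP in the gas phase, in free energy (low modes after Grimme, 1 M), above the separated molecules.

The two partners also form a complex at the reactant end of the path, a minimum of its own. That minimum is a second starting point for the count. From it the calculation has a barrier of 24.8 kcal/mol at ωB97M-V/def2-TZVP//B3LYP-D3(BJ)/def2-SVP in the gas phase, in electronic energy, above the complex of the two partners. Its counterpart on the molar standard state is a barrier of 28.2 kcal/mol at ωB97M-V/def2-TZVP//B3LYP-D3(BJ)/def2-SVP in the gas phase, in free energy (harmonic, 1 M), above the complex of the two partners.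

The path ends on a reaction energy of -22.3 kcal/mol at ωB97M-V/def2-TZVP//B3LYP-D3(BJ)/def2-SVP in the gas phase, in electronic energy, between the minima at the two ends of the path. A second functional gives a reaction energy of -16.6 kcal/mol at B3LYP-D3(BJ)/def2-SVP in the gas phase, in electronic energy, between the minima at the two ends of the path. The whole step carries a reaction energy of -30.2 kcal/mol at ωB97M-V/def2-TZVP//B3LYP-D3(BJ)/def2-SVP in the gas phase, in electronic energy, between the separate, relaxed molecules of the two sides. Turning to the energy of the whole step, the blind forecast of -26.0 kcal/mol for the reaction energy in electronic energy between the separate, relaxed molecules of the two sides at ωB97M-V/def2-TZVP//B3LYP-D3(BJ)/def2-SVP in the gas phase lies 4.2 kcal/mol over the calculated value.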